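How high is the barrier when each of these amides turns about its carbon-nitrogen bond? Begin with the drawings and leave the energies for later. Here is `[c:4]1([CH2:3][N:7]([CH3:5])[C:8]([c:2]2cc3c([s:1]2)ccc(OC)c3)=[O:6])c(F)cccc1`, molecule A, and here is `c1cc2c(cc1)c[c:10](n2C)[CH2:14][N:12]([C:11](=[O:13])/C=C/c1ccc(N)nc1)[CH3:9]`, molecule B. OrbMol v2 (a neural network potential) supplied both energies and geometries. Read both drawings from the carbonyl group outward. In each the step is a turn around the carbon-nitrogen bond of a tertiary amide. The two moving parts look alike at the nitrogen: each nitrogen carries one methyl group and one methylene group, and each methylene group leads to an aromatic ring. In the first drawing, N7 holds the methyl C5 and the methylene C3, and C3 leads to a benzene ring with a fluorine on the carbon beside the point of attachment. In the second, N12 holds the methyl C9 and the methylene C14, and C14 leads to C10 of an indole whose ring nitrogen bears its own methyl group. The moving parts differ at the carbonyl carbon. C8 is bonded to C2, a carbon of a thiophene ring fused to a benzene ring with a methoxy group, while C11 is bonded to a carbon of an alkene that leads on to a pyridine ring with an amino group. The molecules differ in more than the groups next to the axis. Now follow the two groups on the nitrogen in the first drawing. C3 and C5 of molecule A trade places: C3 is on the side of O6 in the form it leaves, C5 in the form it reaches. The torsion angle O6-C8-N7-C5 of molecule A goes from about 165° in the form it leaves to 61° at the saddle point and to about 0° in the form it reaches. In the form it leaves the torsion angle O6-C8-N7-C3 of molecule A is about -10°, at the saddle point -62°, in the form it reaches about -155°. At the transition state C3 and C5 of molecule A straddle the carbonyl plane and lean toward O6. Next come the bond lengths and the geometry at the nitrogen. C8-N7 of molecule A goes from 1.36 Å in the form it leaves to 1.44 Å in the transition state and to 1.37 Å in the form it reaches. The total of the bond angles around N7 of molecule A reads about 330° at the transition state, against 360° in the form it leaves and 355° in the form it reaches. C8-C2 of molecule A goes from 1.50 Å in the form it leaves to 1.47 Å in the transition state and to 1.50 Å in the form it reaches. The turning does not stop at one bond. C2-C8 of molecule A turns as well on the way, and in the form it leaves the departure from flat about C2-C8 of molecule A is about 50°, at the transition state about 0°, in the form it reaches about 50°. N7-C3 of molecule A turns as well on the way, and the dihedral angle C8-N7-C3-C4 of molecule A moves from about -130° through -170° in the transition structure to about -145°. Turn now to the second drawing and run through the same checks, starting from the carbonyl oxygen. The side of O13 of molecule B is held by C14 in the form it leaves and by C9 in the form it reaches. In the form it leaves C11-N12 of molecule B is 1.37 Å, at the transition state 1.45 Å, in the form it reaches 1.37 Å. N12-C14 of molecule B turns as well on the way, and a turn about C14-C10 of molecule B comes with the motion. With the motions in hand, we can read the energies. Numbers mean gas-phase electronic energy, measured from the starting form. The first path passes a saddle point 10.3 kcal/mol above the start for molecule A, and the second path meets a barrier of 15.6 kcal/mol for molecule B. Each barrier comes from one starting conformer only. The end of molecule A lies at 0.7 kcal/mol against the start, which counts as level. Counted from the start, the final form of molecule B is 1.9 kcal/mol higher. From molecule A to molecule B the barrier goes up by 5.3 kcal/mol. Keep that figure together with the paths it belongs to. One transition state was found for each molecule, and others may exist. One line about the method behind these figures remains. The potential mimics ωB97M-V in def2-TZVPD.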